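`c1(C)coc2cc([C@H](CC/[CH:4]=[N:7]/c3ccc(cc3)F)C)c(C)cc21.C/[CH:8]=[CH:3]\[N:1]1[C@H]([C:5](=O)[OH:9])CCC1`

Where is the acid proton H9 at the transition state of this step? The drawing comes first: `c1(C)coc2cc([C@H](CC/[CH:4]=[N:7]/c3ccc(cc3)F)C)c(C)cc21.C/[CH:8]=[CH:3]\[N:1]1[C@H]([C:5](=O)[OH:9])CCC1>>c1cc(F)ccc1[NH:7][C@@H:4](CC[C@@H](c1cc2occ(C)c2cc1C)C)[C@@H:8](C)/[CH:3]=[N+:1]1/[C@@H](CCC1)[C:5]([O-:9])=O`. The step is an addition of a proline enamine to an imine.

Take the left side. In the substrate, C4 carries one hydrogen and a chain bearing the methylated benzofuran, and it is double-bonded to N7, which bears a fluorophenyl ring. In the propanal proline enamine, C8 carries a methyl group and is double-bonded to C3, and C3 is bonded to the ring nitrogen N1. The proline ring has five atoms. C5 is the acid carbon, attached to the ring carbon next to N1, and O9 carries H9.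

Now the right side. C4-C8 forms, N7-H9 forms and H9-O9 breaks. C4-N7 drops to a single bond, C3-C8 drops to a single bond, and N1-C3 becomes double. In the product, N1 has a formal positive charge and O9 a formal negative one.

Is H9 nearer O9 or N7 in the transition state, and how long is the new carbon-carbon contact there? The transition state has C4-C8 measuring 2.23 Å and N7-H9 at 1.04 Å and H9-O9 at 1.72 Å in the transition structure. The scale for the acid's bond is H9-O9 at 1.01 Å at the path's reactant end. For the two new bonds it is N7-H9 at 1.02 Å at the end of the path and C4-C8 at 1.57 Å at the end of the path.

What do the bonds look like in electronic terms? For that, Wiberg bond orders are those of GFN2-xTB. The proton's two bonds show N7-H9 with a bond order of 0.82 at the saddle and H9-O9 with a bond order of 0.07. The new carbon-carbon bond shows C4-C8 with a bond order of 0.33. In the enamine part, the computation yields C3-C8 with a bond order of 1.41 and N1-C3 with a bond order of 1.40. The imine and the acid group come in with C4-N7 with a bond order of 1.39 and O9-C5 with a bond order of 1.44.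

How high is this step, and where does it stop? OrbMol v2 (a neural network potential) produced the coordinates and energies. For the energies, barriers count from the two partners' complex, in gas-phase free energy (298 K and 1 atm, low modes treated after Grimme), save where noted. This step has a 22.2 kcal/mol barrier. The product side comes with a 5.7 kcal/mol reaction energy, from one end of the path to the other. The path was traced from a single initial conformer. The potential imitates ωB97M-V/def2-TZVPD. The energy of the saddle point was lowered by three tenths of a kcal/mol, to agree with DFT on similar steps.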